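How high is the barrier for this step? We turn to the drawing and read it atom by atom.

`[Pd:5]<-1(<-[CH:3](=[CH2:4]1)C(=O)OC)([Br:6])([c:1]1ccc(Oc2c(cncc2)CNC)c(C)c1)<-[C:2]1N(C)C(=C(C)N1C)C>>[Pd:5]1<-2([Br:6])(<-[cH]3[c:1]2([CH2:4][C@@H:3]1C(OC)=O)cc(c(Oc1ccncc1CNC)c3)C)<-[C:2]1N(C)C(=C(C)N1C)C`

Both geometries and energies rest on a neural network potential, OrbMol v2. Arrows mark ligand atoms that lend electrons to the metal, and neighbouring carbons with arrows are held side-on as one unit. On the left of the drawing we find Pd5 with an aryl ring attached through C1. That ring carries a methyl group and an ether oxygen, and the oxygen leads on to a pyridine ring with a methylaminomethyl side chain. The ether oxygen, the pyridine nitrogen and the amine nitrogen hold no bond to Pd5 in either drawing. We see that C3 and C4 make up the alkene, and that C3 carries a methyl ester. At the start Pd5 holds a tetramethyl imidazolylidene carbene and bromide. The step is the shift of an aryl carbon from palladium to a bound alkene. As drawn, C1-C4 forms, Pd5-C4 breaks, C3-C4 drops from a double to a single bond and Pd5-C1 loosens. In the end drawing, C4 is a methylene group between C1 and C3, and C3 is a stereocentre bonded to Pd5.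

The drawing leaves several things open, and we write them on the board. Does the alkene start in place, or must it turn first? Which atoms sit opposite each other on Pd5? How far must C1 travel to reach C4? Where does the aryl ring finish?

At the start the alkene already lies near the plane of the other ligands, and the cost of turning it from an upright form is not counted. On Pd5, C1 lies opposite Br6 at the start and C3 opposite C2 at the end; rearranged forms were not computed.

We take the carbons that meet first. C1-C4 goes from 2.75 Å before the step to 2.00 Å in the transition structure and to 1.52 Å after the step. Now we follow the metal and its aryl and alkene partners. Before the step Pd5-C1 is 2.03 Å, at the transition state 2.09 Å, and before the step Pd5-C4 is 2.30 Å, at the transition state 2.31 Å, after the step 2.70 Å. Next we read the alkene carbons themselves. C3-C4 goes from 1.36 Å before the step to 1.42 Å in the transition state and to 1.52 Å after the step. At the saddle point Pd5-C3 is 2.13 Å, after the step 2.08 Å. The carbene and the bromide come last. Pd5-C2 measures 2.02 Å at the saddle, against 1.99 Å before the step and 2.07 Å after the step. Pd5-Br6 moves from 2.53 Å before the step to 2.47 Å in the transition structure and to 2.44 Å after the step. Before the step the angle C2-Pd5-Br6 is 86°, at the saddle point 88°, after the step 87°. The ring that moved stays on Pd5 at the end, side-on through C1 and its neighbour.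

OrbMol v2 imitates ωB97M-V/def2-TZVPD; a small network trained at that level on similar steps corrected its electronic energies. With the shapes on the board, we turn to the energies. Gas-phase electronic energy is meant, measured from the first minimum. Going forward, we read an 11.5 kcal/mol barrier. One initial conformer lies behind the barrier. The step ends 16.0 kcal/mol below its start, and from that end we read an activation barrier of 27.5 kcal/mol for the way back. Just this one step of the cycle was calculated.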